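Which bonds are made and broken in `C[N-:8][N+:7]#[C:5]C(F)(F)F.C[CH:1]=[CH2:4]>>C[N:8]1[N:7]=[C:5](C(F)(F)F)[CH2:4][C@@H:1]1C`, and how high is the barrier?

As drawn, from left to right, this step is a 1,3-dipolar cycloaddition of a nitrile imine to an alkene.

Two bonds have to be made: C5-C4 and N8-C1. Two others give up bond order. C5-N7 is a triple bond as drawn in the reactant and a double bond as drawn in the product, and C4-C1 drops to a single bond. N8 and N7 stay joined by a bond drawn single on both sides of the arrow.

Take the partners one at a time. The nitrile imine `C[N-:8][N+:7]#[C:5]C(F)(F)F` is an open chain with C5, N7 and N8 in a row. N8 carries a methyl group and the formal negative charge. N7 carries the formal positive charge and is bonded to C5 and N8 alone. C5 carries the trifluoromethyl group. Propene `C[CH:1]=[CH2:4]` brings the other two reacting atoms. C1 is the substituted end of its double bond, with a methyl group and one hydrogen. C4 is the methylene end, with two hydrogens. Neither partner as drawn holds a ring.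

The two ends of the chain, C5 and N8, are the atoms that take up the two alkene carbons: C5 pairs with C4, and N8 pairs with C1. The product `C[N:8]1[N:7]=[C:5](C(F)(F)F)[CH2:4][C@@H:1]1C` has a new five-membered ring of N8, N7, C5, C4 and C1, and both formal charges are gone. C1, now bonded to N8, is a stereocentre as drawn.

Gas phase, electronic energies, barriers from the complex of the two partners; the geometries come from B3LYP-D3(BJ)/def2-SVP.

Counted from the separated molecules this step's barrier at M06-2X/def2-TZVP is 7.9 kcal/mol: the two first bind to a complex 3.2 kcal/mol below them, and it is from that complex that the climb to the saddle point starts; so the barriers here count from it.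

The barrier of this step: 11.1 kcal/mol at M06-2X/def2-TZVP; 9.9 kcal/mol at ωB97M-V/def2-TZVP; the move, -1.2 kcal/mol.

Over 285 steps of the class, computed alike, that change has a median of -1.0 kcal/mol; its middle eight tenths run from -1.4 kcal/mol to -0.5 kcal/mol: this step lies inside that span.

For a next step of this class computed alike: add the class's median to the barrier at M06-2X/def2-TZVP and allow for 0.5 kcal/mol: in eight of ten or more of these steps the sum lay that near the barrier at ωB97M-V/def2-TZVP.

For this step the sum is 10.1 kcal/mol and the barrier at ωB97M-V/def2-TZVP 9.9 kcal/mol: 0.2 kcal/mol apart, within the allowance; without the median added the miss is 1.2 kcal/mol; this step is itself among the 285 steps counted.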